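`O=[N+]([O-])c1ccc([C:5]2=[C:3](Cl)[C@H:1]3CC[C@@H:2]2[C:4]3=[O:9])cc1`

C3 carries a chlorine atom and C5 a para-nitrophenyl group, and these two carbons share the only carbon-carbon double bond of the bicyclic skeleton. Next to them stand the bridgehead carbons: C1 is bonded to C3, C2 is bonded to C5, and each bridgehead bears one hydrogen. C4, a ketone carbon double-bonded to oxygen O9, spans the bridgeheads as a one-carbon bridge, and a chain of two methylene groups links them on the other side. Counting round the skeleton, C1, C3, C5, C2 and the two methylene carbons make a six-membered ring, and C4 stands across this ring. The reaction as drawn is `O=[N+]([O-])c1ccc([C:5]2=[C:3](Cl)[C@H:1]3CC[C@@H:2]2[C:4]3=[O:9])cc1>>[O+:9]#[C-:4].O=[N+]([O-])c1ccc([C:5]2=[CH:2]CC[CH:1]=[C:3]2Cl)cc1`. One molecule gives two. C4 and O9 leave as carbon monoxide, drawn with a formal negative charge on carbon and a formal positive charge on oxygen. Two bonds must break, C1-C4 and C2-C4, and the six-membered ring stays behind with its atoms in the same sequence. In that ring C1-C3 rises to a double bond, C5-C2 rises to a double bond, and C3-C5 drops to a single bond, so the ring that held one double bond now holds two. The chlorine stays on C3 and the aryl group stays on C5, which places them on neighbouring carbons of the diene. C1 and C2, drawn as stereocentres in the bicyclic ketone, are alkene carbons in the diene. How high is the barrier to this extrusion?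

Each number in a solvent rests on single points at the gas-phase geometries, in electronic energy at B3LYP-D3(BJ)/def2-SVP, and is set against the gas phase; the barrier is counted from the minimum at the reactant end of the path; up to 0.5 kcal/mol counts as about the same. The calculation finds a barrier of 35.3 kcal/mol in the gas phase for the extrusion of carbon monoxide. In the conductor-like model acetonitrile raises the barrier by 1.3 kcal/mol and toluene raises it by 0.7 kcal/mol. In SMD acetonitrile raises the barrier by 2.4 kcal/mol and toluene raises it by 2.0 kcal/mol. The two continuum models part most for toluene: SMD gives a barrier 1.3 kcal/mol higher than the conductor-like model. The bonds of the nitro group and the aryl ring stay as drawn on both sides of the reaction. By charge is meant the IAO charge. The labelled atoms are the bridgehead carbons C1 and C2, the alkene carbons C3 and C5, and the carbonyl atoms C4 and O9: C1-C4 and C2-C4 break, C1-C3 and C5-C2 rise to double bonds, C3-C5 drops to a single bond, and C4-O9 becomes the triple bond of carbon monoxide. At the transition state the labelled atoms bear 0.43 e less charge, signs aside, than at the reactant end of the path. In every 100 steps computed alike whose labelled atoms bear over 0.10 e less charge, signs aside, at the transition state, acetonitrile in the conductor-like model lowers the barrier in 31, raises it in 33 and leaves it about the same in 36: this step belongs to the 33 with the higher barrier; in SMD acetonitrile raises this step's barrier.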